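Consider the step `N[C:8](N[CH2:4][OH:3])=[O:7]>>N[CH:8](N[CH:4]=[O:3])[OH:7]`, in which a hydroxymethyl urea rearranges within one molecule. How high is the barrier above the reactant, and where does the transition state lie between the two sides?

Bond orders (Wiberg, IAO basis) and IAO charges are ours, at B3LYP-D3(BJ)/def2-SVP on the geometries of the RGD1 data set. The saddle point and the energies are that set's own: electronic energies at B3LYP-D3/TZVP in the gas phase, each side as the set optimised it. The set assigned the saddle point to this reaction with a trained classifier, and it reports no path followed from it at a DFT level.

Read the structures before anything else. In the reactant, C4 carries H4 and the hydroxyl oxygen O3, and O3 carries H3. C8 is the urea carbonyl carbon, double-bonded to O7. In the product, the former H4 sits on C8 and the former H3 sits on O7. So C8-H4 forms, O7-H3 forms, C4-H4 breaks and O3-H3 breaks. C4-O3 rises to a double bond, and C8-O7 drops to a single bond. The reacting atoms form a ring of six atoms at the transition state.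

What would one expect from the drawing alone? The forecaster reasoned that H4 must shift as a hydride between two carbons joined only through the bridging nitrogen, which should make that part of the transition state cramped. It thought the urea carbon a poor hydride acceptor, since two nitrogen lone pairs feed into it. The forecaster argued that a product above the reactant and a cramped shift should give a high barrier, which the nitrogen and oxygen on C4 should soften somewhat. H4 was expected to be roughly shared between the carbons, somewhat nearer C8. The forecaster pictured H3 resting largely on O3 at the saddle point, only slightly stretched toward O7.

Now the energies. The calculation gives a 72.6 kcal/mol barrier above the reactant. The blind forecast of 68.0 kcal/mol for the barrier came out 4.6 kcal/mol too low. The balance between the two sides is a reaction energy of 12.1 kcal/mol. The way back has a reverse barrier of 60.5 kcal/mol above the product.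

Next, where each hydrogen sits. The optimised saddle point has C8-H4 at 1.55 Å and O7-H3 at 1.00 Å and C4-H4 at 1.38 Å and O3-H3 at 1.83 Å at the transition state. For the hydride contact, the forecast of 1.35 Å for C8-H4 came out 0.20 Å too short. On the proton: the forecast of 1.05 Å for O3-H3 came out 0.78 Å too short. The bond orders give each bond's share: O3-H3 has made 87% of its change in bond order, and O7-H3 has made 86% of its change in bond order. For the two bonds to H4, C4-H4 has made 48% of its change in bond order, and C8-H4 has made 37% of its change in bond order. As for the position of the transition state, on average the four forming and breaking bonds stand at 65% of their change in bond order, and the saddle point is late.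

The answer: a barrier of 72.6 kcal/mol above the reactant at B3LYP-D3/TZVP; a late transition state.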